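`Cl[C:7]#[CH:4].Cl[B:6](Cl)[Cl:9]`

On the alkyne, C7 carries a chlorine and C4 carries a hydrogen, and a triple bond joins the two carbons. On the other partner, the boron atom B6 bears three chlorines, among them Cl9, the one that moves. The step as drawn is `Cl[C:7]#[CH:4].Cl[B:6](Cl)[Cl:9]>>Cl/[C:7](=[CH:4]/[Cl:9])[B:6](Cl)Cl`. The step drawn here, read from left to right, is a haloboration of an alkyne, boron and the halogen adding to one side over four centres. C7-B6 forms, C4-Cl9 forms and B6-Cl9 breaks, so the two alkyne carbons end up joined by a double bond, with boron on C7 and Cl9 on C4.

The forecaster reasoned that the empty orbital on boron would engage the triple bond first, and that C7-B6 would change before B6-Cl9. The forecaster expected positive charge to build on C4 as boron bound C7. Only then should B6-Cl9 lengthen, and the forecaster expected Cl9 to swing over to C4. It concluded that the transition state would be central, with Cl9 starting to leave boron and yet to settle on carbon. A shallow cation-like region should lie between the two events, and the forecaster assumed that it would stay short of a true minimum. It inferred that the path would run in two stages through a single transition state. The forecaster argued that the chlorine on C7 should raise the barrier somewhat, and it thought the electrophilic boron would keep the step accessible. It inferred a value for the barrier from the range it thought typical of four-centre additions.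

The calculation comes in here, and its terms need stating: unless something else is named, an energy here is an electronic energy at B3LYP-D3(BJ)/def2-SVP in the gas phase, and a barrier is counted from the complex of the two partners. By bond order is meant the Wiberg bond order in the IAO basis.

Where does the transition state lie? The transition state lies at 25% of the stretch of the path in which the bonds change. Here the bonds to look at are C7-B6, C4-Cl9 and B6-Cl9: at 25% of the stretch of the path in which the bonds change the electronic energy at B3LYP-D3(BJ)/def2-SVP in the gas phase is 23.6 kcal/mol above the complex of the two partners, with C7-B6 at 1.75 Å (bond order 0.58), C4-Cl9 at 2.51 Å (0.20), B6-Cl9 at 1.91 Å (0.84).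

Two barriers can be stated for this saddle point. The calculation gives a 26.2 kcal/mol barrier in electronic energy above the complex of the two partners at ωB97M-V/def2-TZVP//B3LYP-D3(BJ)/def2-SVP in the gas phase. Beside it stands a 23.6 kcal/mol barrier in electronic energy above the complex of the two partners at B3LYP-D3(BJ)/def2-SVP in the gas phase. The blind forecast of 18.0 kcal/mol for the barrier in electronic energy above the complex of the two partners at B3LYP-D3(BJ)/def2-SVP in the gas phase lies 5.6 kcal/mol under the calculated value. As to the position of the saddle point, the blind forecast that the transition state would be central does not hold: the three forming and breaking bonds have made 36% of their change in bond order at the transition state, on average: by that measure (under 40% early, over 60% late) it is early; where it lies on the way, in per cent of the stretch, is another measure. On the shape of the profile, the blind forecast that the path would run in two stages does not hold: the path has a single stage.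

Do the bonds change one after the other? The forecast that C7-B6 would change before B6-Cl9 along the path has the numbers leaning in its favour: the bond orders at the transition state put C7-B6 ahead, though it does not lead by enough on every measure for a firm call. For the two bonds at Cl9, along the path C4-Cl9 and B6-Cl9 change together.

Then, for C7-B6, C4-Cl9 and B6-Cl9, at 100% of the stretch of the path in which the bonds change the electronic energy at B3LYP-D3(BJ)/def2-SVP in the gas phase is 18.9 kcal/mol below the complex of the two partners, with C7-B6 at 1.56 Å (bond order 0.95), C4-Cl9 at 1.75 Å (1.03), B6-Cl9 at 2.94 Å (0.05). Over the whole path the calculation arrives at a reaction energy in electronic energy between the minima at the two ends of the path at B3LYP-D3(BJ)/def2-SVP in the gas phase that comes to -20.3 kcal/mol.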